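In `C[N-:2][N+:7]#[C:1]C(C)(C)C`, C1 carries a tert-butyl group and a triple bond to N7, which holds the formal positive charge, and the terminal nitrogen N2 carries a methyl group and the formal negative charge. In `[CH:3]#[C:9]OC`, the alkyne carbon C9 carries a methoxy group and C3 carries a hydrogen. The reaction as drawn is `CC(C)(C)[C:1]#[N+:7][N-:2]C.CO[C:9]#[CH:3]>>CO[c:9]1[n:2](C)[n:7][c:1](C(C)(C)C)[cH:3]1`. As drawn, from left to right, this step is a 1,3-dipolar cycloaddition of a nitrile imine to an alkyne. In this drawing C1-C3 and N2-C9 form. The product `COc1cc(C(C)(C)C)nn1C` carries a ring of five atoms.

From the structures one would expect the methoxy group to push electron density onto C3 and make C3 the nucleophilic end of the alkyne. The forecaster reasoned that C1 would be the electrophilic end of the dipole and N2 its electron-rich end. That polarity should suit the pairing of C3 with C1 and of N2 with C9. The forecaster expected a barrier below that of an unactivated alkyne, but it reasoned that distorting both partners should still cost energy. The forecaster reasoned that turning the triple bond and the high-energy dipole into two new bonds within an aromatic ring should release energy.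

For the numbers that follow, unless something else is named, an energy here is an electronic energy at ωB97M-V/def2-TZVP on geometries from B3LYP-D3(BJ)/def2-SVP in the gas phase and a barrier is counted from the separated molecules. The calculation gives a 6.8 kcal/mol barrier in electronic energy above the separated molecules at ωB97M-V/def2-TZVP//B3LYP-D3(BJ)/def2-SVP in the gas phase. As to the height of this climb, the blind forecast of 12.0 kcal/mol for the barrier in electronic energy above the separated molecules at ωB97M-V/def2-TZVP//B3LYP-D3(BJ)/def2-SVP in the gas phase proved 5.2 kcal/mol too high.

The reactant end of the path offers another starting point, with an 11.5 kcal/mol barrier in electronic energy above the complex of the two partners at ωB97M-V/def2-TZVP//B3LYP-D3(BJ)/def2-SVP in the gas phase. The two zeros can also be compared on the geometry's own level. Counted from the complex of the two partners the barrier in electronic energy at B3LYP-D3(BJ)/def2-SVP in the gas phase is 6.4 kcal/mol higher than counted from the separated molecules. One caution: in a basis of this size each partner borrows the other's basis functions once the two are close, which lowers the complex and the transition state by a few kcal/mol against the separated molecules (basis-set superposition).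

The structures can stay fixed while the level changes. Level after level on the same structures (the saddle point and the minima on both sides, from B3LYP-D3(BJ)/def2-SVP), the barrier in electronic energy above the separated molecules in the gas phase reads 2.9 kcal/mol at B3LYP-D3(BJ)/def2-SVP, 6.7 kcal/mol at M06-2X/6-311+G(d,p), 8.5 kcal/mol at M06-2X/def2-TZVP, 8.5 kcal/mol at ωB97X-D/def2-TZVP and 6.8 kcal/mol at ωB97M-V/def2-TZVP. Each of the other levels can then be set beside the geometry's own. Set against B3LYP-D3(BJ)/def2-SVP, M06-2X/6-311+G(d,p)//B3LYP-D3(BJ)/def2-SVP raises the barrier, counted from the separated molecules, by 3.8 kcal/mol; both barriers are in electronic energy in the gas phase. In the same way, set against B3LYP-D3(BJ)/def2-SVP, M06-2X/def2-TZVP//B3LYP-D3(BJ)/def2-SVP raises the barrier, counted from the separated molecules, by 5.6 kcal/mol; both barriers are in electronic energy in the gas phase. Likewise, set against B3LYP-D3(BJ)/def2-SVP, ωB97X-D/def2-TZVP//B3LYP-D3(BJ)/def2-SVP raises the barrier, counted from the separated molecules, by 5.6 kcal/mol; both barriers are in electronic energy in the gas phase.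

The path ends with a reaction energy of -117.1 kcal/mol in electronic energy between the minima at the two ends of the path at ωB97M-V/def2-TZVP//B3LYP-D3(BJ)/def2-SVP in the gas phase. The geometry's own level yields a reaction energy of -113.2 kcal/mol in electronic energy between the minima at the two ends of the path at B3LYP-D3(BJ)/def2-SVP in the gas phase. The relaxed molecules show a reaction energy of -121.9 kcal/mol in electronic energy between the separate, relaxed molecules of the two sides at ωB97M-V/def2-TZVP//B3LYP-D3(BJ)/def2-SVP in the gas phase. The blind forecast of -78.0 kcal/mol for the reaction energy in electronic energy between the separate, relaxed molecules of the two sides at ωB97M-V/def2-TZVP//B3LYP-D3(BJ)/def2-SVP in the gas phase proved 43.9 kcal/mol too high.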